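Read the two reactants as drawn. `[CH:5]#[N+:4][O-:7]` is a chain of three heavy atoms: C5 carries one hydrogen and is triply bonded to N4, which bears the positive formal charge, and O7 at the other end bears the negative one. In `C=CCN1C(=O)[CH:1]=[CH:3]C1=O` the double bond C1-C3 lies in a ring of five atoms, and each of its carbons sits next to a carbonyl group. The ring nitrogen carries an allyl group, whose own double bond appears unchanged in the product.

Which bonds must change to reach `C=CCN1C(=O)[C@@H:1]2[CH:5]=[N:4][O:7][C@@H:3]2C1=O`? C5-C1 forms and O7-C3 forms. C1-C3 drops to a single bond, and the triple bond of C5-N4 is drawn as a double bond in the product. At the saddle point the reacting atoms form a ring of five atoms.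

How high does this saddle point lie above the two reactants? A convention comes before any energy: barriers are counted from the separated molecules; unless something else is named they are given in electronic energy, in the gas phase, at B3LYP-D3(BJ)/def2-SVP. The saddle point and the minima on both sides were optimised at B3LYP-D3(BJ)/def2-SVP, and every other level named below is a single point on those structures. At the geometry's own level the climb comes out as a 6.3 kcal/mol barrier in electronic energy above the separated molecules at B3LYP-D3(BJ)/def2-SVP in the gas phase. The computed way to the product ends with a reaction energy in electronic energy between the separate, relaxed molecules of the two sides at B3LYP-D3(BJ)/def2-SVP in the gas phase that comes to -41.9 kcal/mol.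

What does the same basis set give when the level's name lacks the added term? For the saddle point the answer is an 11.9 kcal/mol barrier in electronic energy above the separated molecules at B3LYP/def2-SVP//B3LYP-D3(BJ)/def2-SVP in the gas phase. As for the shift, set against B3LYP-D3(BJ)/def2-SVP, B3LYP/def2-SVP//B3LYP-D3(BJ)/def2-SVP raises the barrier, counted from the separated molecules, by 5.6 kcal/mol, both in electronic energy in the gas phase. For the product side the single points yield a reaction energy in electronic energy between the separate, relaxed molecules of the two sides at B3LYP/def2-SVP//B3LYP-D3(BJ)/def2-SVP in the gas phase that comes to -37.3 kcal/mol.

What does the other basis set give, with the rest of the name kept? Here the calculation finds a 4.4 kcal/mol barrier in electronic energy above the separated molecules at B3LYP-D3(BJ)/6-31G(d)//B3LYP-D3(BJ)/def2-SVP in the gas phase. Across the whole step there is a reaction energy in electronic energy between the separate, relaxed molecules of the two sides at B3LYP-D3(BJ)/6-31G(d)//B3LYP-D3(BJ)/def2-SVP in the gas phase that comes to -46.9 kcal/mol. As for this shift, set against B3LYP-D3(BJ)/def2-SVP, B3LYP-D3(BJ)/6-31G(d)//B3LYP-D3(BJ)/def2-SVP lowers the barrier, counted from the separated molecules, by 1.9 kcal/mol, both in electronic energy in the gas phase.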